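The forecaster had the drawn structures, the bonds that change, the level and the medium, and it saw no number from the calculation. A chemist at the drawing board has about the same to work with: atoms, rings, formal charges and a list of bonds. The step as drawn is `O=C1CC[N+:4](=[CH2:7])[N-:3]1.CC(C)(C)[C:5]#[CH:8]>>CC(C)(C)[C:5]1=[CH:8][N:3]2C(=O)CC[N:4]2[CH2:7]1`.

As drawn, from left to right, this step is a 1,3-dipolar cycloaddition of an azomethine imine to an alkyne.

Partner A is `[CH2:7]=[N+:4]1CCC(=O)[N-:3]1`, which bears N3, N4 and C7, and partner B is `[CH:8]#[C:5]C(C)(C)C`, which bears C5 and C8.

Reading the drawing, partner A is a ring of five atoms. N4 carries the positive charge and a double bond out of the ring to C7, while N3 carries the negative charge and sits next to the ring carbonyl. Partner B is a terminal alkyne with a tert-butyl group on C5. Two bonds form, C7-C5 and N3-C8. C7-N4 drops to a single bond, and C5-C8 goes from a triple to a double bond. The ring that closes in the product has five members.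

The forecaster reasoned that C7 would be the electrophilic end of the dipole. It expected C5 to be the more electron-rich end of the alkyne and C8 the more electron-poor end, a premise that is probably mistaken, since an alkyl group usually makes the terminal carbon the more electron-rich one. From that premise the forecaster concluded that the best charge match would pair C7 with C5 and N3 with C8. It expected C7-C5 to be clearly shorter than N3-C8 at the transition state, with the nitrogen end trailing. It reasoned that the tert-butyl group would keep C7-C5 from getting very short. The ring carbonyl should stabilize the anionic nitrogen without disabling it, and the forecaster judged the dipole comparatively reactive for that reason. Turning a dipole and an alkyne into two new bonds and a ring should release a great deal of energy. The forecaster inferred an early transition state with long forming bonds, and it attached a figure for the barrier to that picture.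

Turning to the calculation, the path has a single stage. The optimised saddle point has C7-C5 measuring 2.25 Å at the transition state. The forecast of 2.20 Å for C7-C5 came out 0.05 Å too short, which counts as a hit. The second new bond comes next, with N3-C8 measuring 2.22 Å. The forecast of 2.50 Å for N3-C8 came out 0.28 Å too long. In the finished ring the structure has C7-C5 measuring 1.53 Å at the product end of the path and N3-C8 measuring 1.39 Å.

Lengths alone leave the electrons out of the story. The charges are IAO charges and the bond orders are of Wiberg's kind, in the IAO basis, at B3LYP-D3(BJ)/def2-SVP. The bond order of C7-C5 at the transition state, 0.32, and that of N3-C8, 0.28, are about the same. The two old bonds at that same point show a bond order of 1.40 for C7-N4 at the transition state and a bond order of 2.51 for C5-C8. Put on a scale from reactants to product, C7-C5 stands at 32% of its change in bond order, and N3-C8 stands at 26% of its change in bond order. On average the two forming bonds stand at 29% of their change in bond order, alongside a synchronicity of 0.89 at the transition state. The blind forecast that the transition state would be early holds: this is an early transition state.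

That leaves the price of reaching this structure. Here the level is ωB97M-V/def2-TZVP//B3LYP-D3(BJ)/def2-SVP in the gas phase, energies are told in electronic energy with zero-point energy and a barrier is measured from the separated molecules, save where something else is named. The orbitals of the separate partners open the account: the gap from the HOMO of partner B to the LUMO of partner A at B3LYP-D3(BJ)/def2-SVP, 5.6 eV, is smaller than the gap from the HOMO of partner A to the LUMO of partner B at B3LYP-D3(BJ)/def2-SVP, 7.6 eV. Bending each partner into shape is the first expense, and the electronic distortion energy of partner A at B3LYP-D3(BJ)/def2-SVP in the gas phase, 11.4 kcal/mol, and that of partner B, 11.5 kcal/mol, are about the same. Against that expense stands an electronic interaction energy of -15.7 kcal/mol between the two distorted partners at the transition state at B3LYP-D3(BJ)/def2-SVP in the gas phase. The 11.4 kcal/mol of electronic energy to distort partner A, the 11.5 kcal/mol of electronic energy to distort partner B and the electronic interaction energy of -15.7 kcal/mol between them add up to the barrier of 7.2 kcal/mol in electronic energy above the separated molecules at B3LYP-D3(BJ)/def2-SVP in the gas phase. For the step as a whole, the climb comes out as a 12.6 kcal/mol barrier in electronic energy with zero-point energy above the separated molecules at ωB97M-V/def2-TZVP//B3LYP-D3(BJ)/def2-SVP in the gas phase. The blind forecast of 16.0 kcal/mol for the barrier in electronic energy with zero-point energy above the separated molecules at ωB97M-V/def2-TZVP//B3LYP-D3(BJ)/def2-SVP in the gas phase came out 3.4 kcal/mol too high.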